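Two bonds have to be made in `C=C/[CH:4]=[N+:8](/C)[CH2-:7].CCOC(=O)[C:5]#[CH:1]>>C=C[C@@H:4]1[N:8](C)[CH2:7][C:5](C(=O)OCC)=[CH:1]1`: C4-C1 and C7-C5. Nothing has to be broken outright as drawn, but two bonds on the left lose multiple-bond character. C4-N8 drops to a single bond. C1-C5 is drawn triple on the left and double on the right.

Now the partners. In the first one, C4 carries a hydrogen and the vinyl group and is joined to N8 by a double bond. N8 carries the methyl group and the formal plus charge, and C7 is a methylene end with the formal minus charge. The second partner is an alkyne. C1 is its terminal carbon, with a hydrogen on it, and C5 bears the ester group. So C4-C1 joins the vinyl-bearing carbon to the terminal alkyne carbon, and C7-C5 joins the methylene end to the ester-bearing carbon.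

The product holds a five-membered ring. Three of its atoms, C4, N8 and C7, come from the first partner, and two, C5 and C1, come from the alkyne. N8 stays bonded to both C4 and C7, and it stands opposite the double bond between C5 and C1. The ester group stays on C5, the methyl group stays on N8, and the vinyl group stays on C4, which is a stereocentre as drawn. The formal charges on N8 and C7 are gone on the right.

The step drawn here, read from left to right, is a 1,3-dipolar cycloaddition of an azomethine ylide to an alkyne.

The path runs in one stage.

Now to the energies. What follows is electronic energy at B3LYP-D3(BJ)/def2-SVP in the gas phase, with each barrier counted from the complex of the two partners, wherever nothing else is named.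

How high is the barrier? The calculation gives a barrier of 2.5 kcal/mol at B3LYP-D3(BJ)/def2-SVP in the gas phase, in electronic energy, above the complex of the two partners, and right beside it stands a barrier of 2.2 kcal/mol at ωB97M-V/def2-TZVP//B3LYP-D3(BJ)/def2-SVP in the gas phase, in electronic energy, above the complex of the two partners.

The next thing I want is the place on the path: where does the transition state lie? The transition state lies at 21% of the stretch of the path in which the bonds change.

The bond orders are of Wiberg's kind, in the IAO basis. The atoms to watch are C4 and C1, and C7 and C5: the point at 21% of the stretch of the path in which the bonds change has an electronic energy at B3LYP-D3(BJ)/def2-SVP in the gas phase of 2.5 kcal/mol above the complex of the two partners, with 2.37 Å for C4-C1 (bond order 0.24), 2.54 Å for C7-C5 (0.16).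

How far have the two forming bonds come at the transition state? At the transition state the two forming bonds stand, on average, at 17% of their change in bond order; under 40% counts as early and over 60% as late, so it is early; the per cent of the stretch measures something else, the place on the way.

Then look at C4-C1 and C7-C5 again: the point at 97% of the stretch of the path in which the bonds change has an electronic energy at B3LYP-D3(BJ)/def2-SVP in the gas phase of 55.6 kcal/mol below the complex of the two partners, with 1.55 Å for C4-C1 (bond order 0.96), 1.53 Å for C7-C5 (0.95).

At 97% of that stretch the path is not yet at its end: the energy there lies 18.5 kcal/mol above the minimum at the product end of the path. The calculation puts the step at a -74.1 kcal/mol reaction energy at B3LYP-D3(BJ)/def2-SVP in the gas phase, in electronic energy, between the minima at the two ends of the path.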